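Student: How high is the barrier for moving the ring hydrogen in `Cc1c[c:6](N)[cH:4][o:5]1` from one carbon to its neighbour, and how does that number depend on the level at which it is evaluated?

Tutor: Start with the bonds. C4-H4 breaks and C6-H4 forms. That is the whole of the bond making and breaking in `Cc1c[c:6](N)[cH:4][o:5]1>>CC1=C[C@H:6](N)[C-:4]=[O+:5]1`. H4 begins on C4, the ring carbon next to the oxygen O5, and ends on C6, the adjacent ring carbon that carries the amino group. In the drawn product `CC1=C[C@H:6](N)[C-:4]=[O+:5]1`, C6 has four single bonds, C4 holds no hydrogen and bears a formal negative charge, and O5 bears a formal positive charge. C6-C4 drops to a single bond, and C4-O5 rises to a double bond.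

Now picture the saddle point. H4 is passing between two carbons that are themselves bonded, so H4, C4 and C6 close a three-membered ring there, while the C4-O5 bond, which also changes, lies outside that ring.

The saddle point and the minima on both sides of it were optimised at B3LYP-D3(BJ)/def2-SVP, and every other level named below is a single point on those structures. Two things are open. How high is the climb from the reactant minimum? Where does the product minimum lie relative to the reactant?

One convention comes before any energy: what follows is electronic energy at B3LYP-D3(BJ)/def2-SVP in the gas phase wherever nothing else is named, with each barrier counted from the minimum at the reactant end of the path.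

The optimisation level itself yields a 68.8 kcal/mol barrier in electronic energy above the minimum at the reactant end of the path at B3LYP-D3(BJ)/def2-SVP in the gas phase. For the product end it yields a reaction energy of 66.2 kcal/mol in electronic energy between the minima at the two ends of the path at B3LYP-D3(BJ)/def2-SVP in the gas phase.

Next, take the level with the same name minus the dispersion term, where the calculation finds a 68.9 kcal/mol barrier in electronic energy above the minimum at the reactant end of the path at B3LYP/def2-SVP//B3LYP-D3(BJ)/def2-SVP in the gas phase. As for the shift, set against B3LYP-D3(BJ)/def2-SVP, B3LYP/def2-SVP//B3LYP-D3(BJ)/def2-SVP moves the barrier, counted from the minimum at the reactant end of the path, by 0.1 kcal/mol, which counts as about the same, both in electronic energy in the gas phase. The product end comes out as a reaction energy of 66.4 kcal/mol in electronic energy between the minima at the two ends of the path at B3LYP/def2-SVP//B3LYP-D3(BJ)/def2-SVP in the gas phase.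

Then come the two levels with the other basis set. One of them puts the step at a 65.8 kcal/mol barrier in electronic energy above the minimum at the reactant end of the path at M06-2X/def2-TZVP//B3LYP-D3(BJ)/def2-SVP in the gas phase, with a reaction energy of 62.7 kcal/mol in electronic energy between the minima at the two ends of the path at M06-2X/def2-TZVP//B3LYP-D3(BJ)/def2-SVP in the gas phase. In terms of the shift, set against B3LYP-D3(BJ)/def2-SVP, M06-2X/def2-TZVP//B3LYP-D3(BJ)/def2-SVP lowers the barrier, counted from the minimum at the reactant end of the path, by 3.0 kcal/mol, both in electronic energy in the gas phase.

The remaining level returns a 63.4 kcal/mol barrier in electronic energy above the minimum at the reactant end of the path at ωB97M-V/def2-TZVP//B3LYP-D3(BJ)/def2-SVP in the gas phase, along with a reaction energy of 59.9 kcal/mol in electronic energy between the minima at the two ends of the path at ωB97M-V/def2-TZVP//B3LYP-D3(BJ)/def2-SVP in the gas phase. Set against B3LYP-D3(BJ)/def2-SVP, ωB97M-V/def2-TZVP//B3LYP-D3(BJ)/def2-SVP lowers the barrier, counted from the minimum at the reactant end of the path, by 5.3 kcal/mol, both in electronic energy in the gas phase.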